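In `N#CC[C:1]#[N+:3][S-:9].CC[C:5](C1CC1)=[O:6]>>CC[C@@:5]1(C2CC2)[C:1](CC#N)=[N:3][S:9][O:6]1` two bonds have to be made, C1-C5 and S9-O6, and none has to be broken outright. The step drawn here, read from left to right, is a 1,3-dipolar cycloaddition of a nitrile sulfide to a carbonyl group. This way round is one of two ways in which these two partners could add; calculation alone does not settle which way such partners take in an experiment. The nitrile sulfide, `N#CC[C:1]#[N+:3][S-:9]`, is a chain in which C1 is triply bonded to N3 and N3 is singly bonded to the terminal sulfur S9; N3 bears the formal positive charge and S9 the formal negative charge. C1 also carries a methylene group, which bears a cyano group. The other partner, `CC[C:5](=[O:6])C1CC1`, is a ketone: its carbonyl carbon C5 is double-bonded to O6 and carries an ethyl group and a cyclopropyl group. The product, `CC[C@:5]1(C2CC2)[O:6][S:9][N:3]=[C:1]1CC#N`, contains a five-membered ring of C5, C1, N3, S9 and O6, and it has no formal charges as drawn. C1-N3 is drawn triple in the nitrile sulfide and double in the ring, and C5-O6 drops to a single bond. C5 is now a ring carbon bearing four different groups, namely the ethyl group, the cyclopropyl group, O6 and C1, and the product is drawn with one configuration at this centre. A reaction energy is the difference between the separate, relaxed molecules of the two sides; one set of geometries, optimised at B3LYP-D3(BJ)/def2-SVP, serves both levels; electronic energies in the gas phase are used throughout. From B3LYP/def2-SVP to B3LYP-D3(BJ)/def2-SVP this step's reaction energy goes from -4.6 kcal/mol to -16.4 kcal/mol: the reaction energy shifts by -11.8 kcal/mol. In this class, with 63 steps counted, the same change of level shifts the reaction energy by -7.3 kcal/mol in the median, by -9.4 kcal/mol to -5.6 kcal/mol in eight of ten; this step is not among those counted; it lies under that span. Given a further step of the class, the class's rule gives its reaction energy at B3LYP-D3(BJ)/def2-SVP as the one at B3LYP/def2-SVP less 7.3 kcal/mol, allowing 2.1 kcal/mol, that span's farthest reach from its median; the margin is on the shift between the two levels alone, not on how accurate either level is. Worked on this step, -4.6 kcal/mol less 7.3 kcal/mol makes -11.9 kcal/mol; the calculation at B3LYP-D3(BJ)/def2-SVP has -16.4 kcal/mol, a gap of 4.5 kcal/mol, outside the margin. B3LYP-D3(BJ)/def2-SVP puts this step's reaction energy too high: on the same geometries ωB97M-V/def2-TZVP gives -27.7 kcal/mol.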